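Two bonds have to break in `CC(C)[C@@H]1[C@@H](C)[C@@H:2]2[N:9]=[N:1][C@H:8]1[CH:7]=[N:6]2>>CC(C)[C@@H]1[C@@H](C)[CH:2]=[N:6][CH:7]=[CH:8]1.[N:1]#[N:9]`, C8-N1 and N9-C2, and no new bond joins atoms that were apart. The reactant is a single molecule in which C2 and C8, each bearing one hydrogen, are linked in three ways. One link is the azo unit, N9 on C2 and N1 on C8, with a double bond between the two nitrogens. A second is the imine unit, N6 on C2 and C7 on C8, again with a double bond between its two atoms. The third is a pair of saturated carbons bonded to each other. The saturated carbon on C2 bears a methyl group, and the one on C8 bears an isopropyl group. Loss of the two nitrogen links releases N1 and N9 as dinitrogen, where N1-N9 rises to a triple bond. The other product is a ring of six atoms, one of them nitrogen. In that ring, C2-N6 rises to a double bond, C8-C7 rises to a double bond, and N6-C7 drops to a single bond. C2 and C8 each end as a ring carbon with one hydrogen and one double bond.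

37 reactions that we have computed ourselves make up a card (a summary in numbers, counted over reactions of one class) of this reaction's class: each is, as drawn, a retro-Diels-Alder loss of dinitrogen from the bridged adduct of an azine and an alkene or allene; all of them start from the adduct of 3-methyl-1,2,4,5-tetrazine, pyridazine or a 1,2,4-triazine, and ethene, a monosubstituted alkene, an (E)-1,2-disubstituted alkene, a 1,1-disubstituted alkene or a cyclopropene; in all they have 9 to 12 non-hydrogen atoms. Electronic energies throughout, at ωB97M-V/def2-TZVP//B3LYP-D3(BJ)/def2-SVP in the gas phase; barriers are measured from the minimum at the reactant end of the path. Half of the card's barriers lie under 10.0 kcal/mol, half over it; the middle eight tenths reach from 8.8 kcal/mol to 11.4 kcal/mol. For a member left out, the estimate by the others' median lies 0.8 kcal/mol from its calculated barrier on the mean; it comes within two kcal/mol for 92% of the members. The estimate for this reaction is 10.0 kcal/mol: the median of the members beside it. Calculated, this reaction's barrier is 11.7 kcal/mol. That lies over the upper end of the span of the card's middle eight tenths. The estimate stands 1.7 kcal/mol too low, which is larger than the 0.8 kcal/mol that the card errs by on the mean. The two breaking bonds go by length on the card: the shorter of each reaction with the shorter ones, the longer with the longer; at the saddle point, the shorter breaking bond (N9-C2 here) spans 1.79 Å to 1.82 Å over the card's middle eight tenths, is estimated at 1.81 Å and calculated at 1.80 Å; the longer breaking bond (C8-N1 here) spans 1.81 Å to 1.84 Å over the card's middle eight tenths, is estimated at 1.83 Å and calculated at 1.87 Å.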